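`c1([C:9](c2c3c(n(C)cc3)ccc2)=[CH2:4])cc(nc2c1cccc2)C.C1C[CH:5]CCC1`

The bonds to watch are C4-C5 and C4-C9, and here is the reaction as drawn: `c1([C:9](c2c3c(n(C)cc3)ccc2)=[CH2:4])cc(nc2c1cccc2)C.C1C[CH:5]CCC1>>c12c(cccc1)c([C:9]([CH2:4][CH:5]1CCCCC1)c1cccc3c1ccn3C)cc(n2)C`. What has to change? C4-C5 is a new bond between the two partners, and C4-C9, drawn double in the substrate, falls to a single bond. Does anything break outright? The drawing shows no bond that comes apart entirely. As drawn, the step is an addition of a carbon radical to the unsubstituted end of a vinyl arene.

Now, what sits on these atoms? C4 is the methylene carbon and carries two hydrogens. C9 carries two ring systems: a quinoline with a methyl group on it, and an indole with a methyl group on its nitrogen. C5 is the radical carbon of the cyclohexyl radical, a member of a six-membered ring, and it bears one hydrogen. In the product, C9 has three carbon neighbours and bears the unpaired electron.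

So you have two questions about the geometry. How far apart are C4 and C5 at the saddle? And how much has C4-C9 stretched there? Take the substrate first: it has C4-C9 measuring 1.33 Å at the path's reactant end. The transition state has C4-C5 measuring 2.34 Å at the saddle and a C4-C9 distance of 1.36 Å at the transition state. In the product you find a C4-C5 distance of 1.55 Å at the product end of the path and a C4-C9 distance of 1.51 Å at the path's end.

How high does the barrier lie, then? Now the energies: barriers count from the two partners' complex, as gas-phase free energy (low modes treated after Grimme, at 298 K and 1 atm). The energies and structures stem from a neural network potential, OrbMol v2. For this addition the calculation returns a barrier of 7.9 kcal/mol. And where does the step finish? It has a reaction energy that comes to -24.0 kcal/mol from the first minimum to the last. The barrier starts from a single conformer and arrangement of the partners, and a lower one may exist. The potential approximates ωB97M-V with def2-TZVPD.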